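On seeing `Clc1ccccc1C[N:1]1CC=C(c2nc3ccccc3s2)CC1.[CH3:2][Br:4]>>Clc1ccccc1C[N@+:1]1([CH3:2])CC=C(c2nc3ccccc3s2)CC1.[Br-:4]`, the forecaster thought that two neutral partners would have to give a charged pair. As drawn, from left to right, this step is a displacement of halide from an alkyl halide by a tertiary amine. As drawn, N1 carries an ortho-chlorobenzyl group and is part of a ring with a carbon-carbon double bond, and that ring bears a benzothiazole group. The bromomethane supplies C2 and Br4. Two changes are drawn: N1-C2 forms and C2-Br4 breaks.

What would decide the height of the barrier? The forecaster reasoned that no solvent would stabilise the growing charge separation. Only the attraction within the pair and the polarisability of the large cation should offset it. The barrier should therefore stand clearly above that of an ionic substitution, even with bromide leaving and methyl as the electrophile. The forecaster thought N1 a fairly good nucleophile, and it judged that the allylic ring carbon and the ortho-chlorobenzyl group would withdraw slightly. The forecaster reasoned that the benzothiazole system could delocalise some polarisation. The forecaster concluded that a balance of these effects would fix the barrier.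

And how far should each bond have changed at the transition state? The forecaster reasoned that charge must develop before the ion pair gains its stabilisation, so the structure should lie late. The carbon-bromine bond should be clearly stretched. The forecaster expected N1-C2 to be well formed but clearly longer than its final length. A good amine should make the structure somewhat earlier, and the benzyl group should hold N1 slightly farther from C2.

Before any height can be judged, one has to know what stands behind the numbers. The level is a learned one: OrbMol v2, a neural network potential that copies ωB97M-V/def2-TZVPD; only one starting conformer was followed. Here the level is OrbMol v2 in the gas phase, energies are told in electronic energy and a barrier is measured from the complex of the two partners, save where something else is named. How high is the barrier, then? The calculation arrives at a 27.1 kcal/mol barrier. The blind forecast of 20.0 kcal/mol for the barrier turned out 7.1 kcal/mol too low.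

What has to be known next is the state of each bond at the saddle point. The bond orders are of Wiberg's kind from GFN2-xTB and the charges are GFN2-xTB charges, on the potential's geometries. Take the bond that breaks: the saddle point carries a bond order of 0.57 for C2-Br4 at the transition state. For its length, the computed structures set a C2-Br4 distance of 1.94 Å at the reactant end of the path beside a C2-Br4 distance of 2.44 Å at the transition state. The forecast of 2.45 Å for C2-Br4 turned out 0.01 Å too long, which counts as a hit.

What about the bond that forms? Here the saddle point carries a bond order of 0.37 for N1-C2. For this length, the optimised structures put an N1-C2 distance of 1.50 Å at the product end of the path beside an N1-C2 distance of 1.96 Å at the transition state. The forecast of 2.08 Å for N1-C2 turned out 0.12 Å too long, which counts as a hit.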